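Which bonds have to be made and broken between the labelled atoms in `[CH:3]#[N+:1][CH2-:4].C/[CH:2]=[N:7]/c1ccccc1>>C[C@H:2]1[CH:3]=[N:1][CH2:4][N:7]1c1ccccc1`? The step drawn here, read from left to right, is a 1,3-dipolar cycloaddition of a nitrile ylide to an imine. C3-C2 and C4-N7 have to be made. Each new bond joins an end of the ylide to an end of the imine's double bond: the carbon end C3 takes the imine carbon C2, and the methylene end C4 takes the imine nitrogen N7. Nothing has to be broken outright: C2-N7 drops to a single bond, and the triple bond of the ylide ends as a double bond. On the left stands the nitrile ylide `[CH:3]#[N+:1][CH2-:4]`. Its end C3 carries one hydrogen; its other end C4 is a methylene end with a negative formal charge, and the positive formal charge stands on the central atom N1. The second molecule is the imine `C/[CH:2]=[N:7]/c1ccccc1`. Its C2 carries a methyl group and one hydrogen, and its N7 carries a phenyl group, with methyl and phenyl drawn on opposite sides of the double bond. The right side is a single molecule, `C[C@H:2]1[CH:3]=[N:1][CH2:4][N:7]1c1ccccc1`, a five-membered ring with two nitrogen atoms and no formal charges. The ring is built from C3, N1 and C4 of the ylide and from C2 and N7 of the imine. C2 is a stereocentre on the product side, drawn with one configuration. The two reaction energies told here are taken between the separate, relaxed molecules of the two sides, as the product side's energy less the reactant side's; everything here is at B3LYP-D3(BJ)/def2-SVP in the gas phase, the geometries and harmonic frequencies too; the class is one in which two molecules become one. For this step the calculation gives a reaction energy of -64.1 kcal/mol in electronic energy and of -57.4 kcal/mol with zero-point energy: its correction is +6.7 kcal/mol. Zero-point energy is what vibrations hold even at absolute zero; where two molecules join, part of their translation and rotation turns into new vibrations, which add to the product side's zero-point energy. Whatever the class, over 22,029 computed steps in which two molecules become one, the largest with 28 non-hydrogen atoms, the corrections have their median at +4.5 kcal/mol; +3.4 kcal/mol to +5.6 kcal/mol holds four in five; so a step of no known class is estimated by its electronic reaction energy plus 4.5 kcal/mol, with 1.1 kcal/mol as the margin. That margin comes from the classes counted, most of them cycloadditions, and holds less often outside them. Within the class, over 45 counted steps, the correction has its median at +5.9 kcal/mol; +5.7 kcal/mol to +6.5 kcal/mol holds four of five; this step lies over that range. On a further step of the class the estimate of the reaction energy with zero-point energy is its electronic reaction energy plus 5.9 kcal/mol, give or take 0.6 kcal/mol, as far as that range reaches from the median; neither margin says how accurate a reaction energy is at this level: each measures the spread of the correction. Here the rule by the count of molecules yields -59.6 kcal/mol and the calculation -57.4 kcal/mol: a gap of 2.2 kcal/mol, outside that rule's margin of 1.1 kcal/mol. By the class's rule the estimate is -64.1 kcal/mol plus 5.9 kcal/mol, or -58.2 kcal/mol: a gap of 0.8 kcal/mol to the computed -57.4 kcal/mol, outside that rule's margin of 0.6 kcal/mol; the nearer estimate is the class's.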